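What does one group, sitting two bonds away from a reacting carbon, do to the barrier of an azide-alkyne cycloaddition, and what does it do to the transition state?

Let us put both reactions on the board. The fluoro member is `COC(=O)[N:6]=[N+:7]=[N-:4].FC[C:2]#[CH:5]>>COC(=O)[n:6]1[n:7][n:4][c:2](CF)[cH:5]1`. The methoxymethyl member is `COC(=O)[N:6]=[N+:7]=[N-:4].COCC[C:2]#[CH:5]>>COCC[c:2]1[n:4][n:7][n:6](C(=O)OC)[cH:5]1`. We have the same azide, `COC(=O)[N:6]=[N+:7]=[N-:4]`, in both. N6 carries the ester group, N7 is the central nitrogen with the formal positive charge, and N4 is the end nitrogen with the formal negative charge. On the alkyne side, C5 carries hydrogen and C2 carries a methylene carbon. Two bonds form, N4-C2 and N6-C5, and the product is a five-membered ring.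

Now we look for the change. The methylene on C2 is present in both alkynes. In the fluoro member it bears a fluorine, and in the methoxymethyl member it bears a methoxymethyl group. The varied group therefore stands on neither reacting carbon, nor on a reacting atom's own position: it is attached to the neighbour of C2, one atom further off.

That leaves us with some open questions. How high is each barrier? What happens at N4-C2, the bond at the carbon beside the change, and what happens at N6-C5, at the other end of the alkyne? Where does each step end?

Let us agree on our terms for the energies: unless the sentence names something else, read every energy as electronic energy at ωB97M-V/def2-TZVP on geometries from B3LYP-D3(BJ)/def2-SVP in the gas phase and every barrier as measured from the separated molecules. For the two members, the calculation tells us that going from the methoxymethyl member to the fluoro member lowers the barrier in electronic energy above the separated molecules at ωB97M-V/def2-TZVP//B3LYP-D3(BJ)/def2-SVP in the gas phase by 4.7 kcal/mol, from 23.7 kcal/mol to 19.0 kcal/mol.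

Next we turn to the two transition states, and we need one more convention: by bond order is meant the Wiberg bond order in the IAO basis, at B3LYP-D3(BJ)/def2-SVP. We take the fluoro member and compare its two new bonds. N6-C5 at the transition state of the fluoro member, 2.18 Å, and N4-C2, 2.19 Å, are about the same, and N6-C5 and N4-C2 are about equally far along at the transition state of the fluoro member. Then we do the same on the methoxymethyl member's drawing. N6-C5 at the transition state of the methoxymethyl member, 2.19 Å, and N4-C2, 2.18 Å, are about the same, and N4-C2 and N6-C5 are about equally far along at the transition state of the methoxymethyl member.

Now we set the two members side by side on the board: the two members are about the same in the N6-C5 distance, the N4-C2 distance, the share of its change in bond order that N6-C5 has made and the share of its change in bond order that N4-C2 has made, all at the transition state. And where on the path do these saddle points stand? Here, the transition state is early in both members.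

What about the far end of the step, where the ring has closed? In the calculation, the reaction energy in electronic energy between the separate, relaxed molecules of the two sides at ωB97M-V/def2-TZVP//B3LYP-D3(BJ)/def2-SVP in the gas phase for the methoxymethyl member, -68.1 kcal/mol, and that for the fluoro member, -68.8 kcal/mol, are about the same.

We finish with a second pair of barriers: the barrier in electronic energy above the separated molecules at B3LYP-D3(BJ)/def2-SVP in the gas phase for the fluoro member, 12.2 kcal/mol, is lower than that for the methoxymethyl member, 16.6 kcal/mol.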